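As drawn in `C/[N:5]=[C:9](c1ccoc1)/[CH:1]=[C:6](/C)[O:7][C:3](C)=O>>C[N:5](/[C:9](c1ccoc1)=[CH:1]\[C:6](C)=[O:7])[C:3](C)=O`, N5 carries a methyl group and stands in a double bond to C9; C9 carries a furan ring, bonded through a ring carbon; C1 carries a hydrogen and links C9 to C6; C6 carries a methyl group and O7; and O7 bears the acetyl group whose carbonyl carbon is C3. The step drawn here, read from left to right, is a 1,5-shift of an acyl group from oxygen to nitrogen. The reactant holds an imine and an enol acetate in one chain: N5, C9, C1, C6 and O7 are linked in a row, with three carbons between the nitrogen and the oxygen. Across the C1-C6 double bond, O7 and C9 stand on the same side. Across the N5-C9 double bond, the methyl group of N5 stands on the same side as the furan ring, with C1 opposite it. C3 bears its own methyl group and a carbonyl oxygen, and neither of these takes part in a bond change; the furan ring and the two other methyl groups also stay as drawn. N5-C3 forms and O7-C3 breaks, so C3 is the atom that changes partner. Within the chain, N5-C9 drops to a single bond, C9-C1 rises to a double bond, C1-C6 drops to a single bond, and C6-O7 rises to a double bond. The product `C[C:6](=[O:7])/[CH:1]=[C:9](/c1ccoc1)[N:5](C)[C:3](C)=O` has a ketone at C6, joined through the new C9-C1 double bond to an amide nitrogen: N5 now bears the methyl group, the acetyl group and C9, and N5 and C6 stand on the same side of that double bond. Gas phase, electronic energies, barriers from the reactant at its lowest located minimum; the geometries come from B3LYP-D3(BJ)/def2-SVP. This step's barrier reads 7.4 kcal/mol at B3LYP-D3(BJ)/def2-SVP and 8.5 kcal/mol at B3LYP-D3(BJ)/def2-TZVP, a move by +1.1 kcal/mol. Eight of ten of the 96 steps of its class computed alike show a move between +0.8 kcal/mol and +2.5 kcal/mol, with a median of +1.9 kcal/mol: this step lies inside that span. In eight of ten or more of these steps the class's median, added to the barrier at B3LYP-D3(BJ)/def2-SVP, gave the barrier at B3LYP-D3(BJ)/def2-TZVP to within 1.1 kcal/mol: on a next step of the class computed alike allow for that much. For this step too the sum came within the allowance: 9.3 kcal/mol, 0.8 kcal/mol from its barrier at B3LYP-D3(BJ)/def2-TZVP; without the median added the miss is 1.1 kcal/mol; this step is one of the 96 steps counted.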